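`CCO[C:3](=O)[O:1]/[C:7](C)=[CH:8]\[C:9](CC)=[O:5]`

Start with what is on the page. C3 carries an ethoxy group and a doubly bonded oxygen, and it is joined to O1. O1 sits on C7, which bears a methyl group and a double bond to C8. C8 carries one hydrogen and is joined to C9, which bears an ethyl group and a double bond to O5. The reaction as drawn is `CCO[C:3](=O)[O:1]/[C:7](C)=[CH:8]\[C:9](CC)=[O:5]>>CCO[C:3](=O)[O:5]/[C:9](CC)=[CH:8]\[C:7](C)=[O:1]`.

The step drawn here, read from left to right, is a 1,5-shift of an acyl group between the two oxygens of an enol ester of a 1,3-dicarbonyl compound.

On the drawing, O5-C3 forms and O1-C3 breaks. C7-O1 rises to a double bond and C9-C8 rises to a double bond. O5-C9 drops to a single bond and C8-C7 drops to a single bond.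

The forecaster pictured O5 adding to C3 inside a closed ring of O1, C7, C8, C9, O5 and C3. The forecaster reasoned that a methyl group at one end and an ethyl group at the other would make the two ends nearly equivalent. The transition state should then be central. The forecaster argued that nothing would favour bond breaking over bond formation, so the two bonds should change together. The forecaster also reasoned that no stable tetrahedral intermediate would form, so the path should run in one stage. The forecaster judged that the constraint of the ring and the weak electrophilicity of the carbonate carbon would raise the barrier somewhat, and that the closed conjugated loop would lower it.

What follows is electronic energy at B3LYP-D3(BJ)/def2-SVP in the gas phase wherever nothing else is named, with each barrier counted from the minimum at the reactant end of the path. Bond orders are Wiberg bond orders in the IAO basis.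

Where does the transition state lie? The transition state comes at 51% of the stretch of the path in which the bonds change. For O5-C3 and O1-C3, at 51% of the stretch of the path in which the bonds change the electronic energy at B3LYP-D3(BJ)/def2-SVP in the gas phase is 15.8 kcal/mol above the minimum at the reactant end of the path, with O5-C3 at 1.73 Å (bond order 0.46), O1-C3 at 1.73 Å (0.47). The blind forecast that the transition state would be central holds: judged by how far the bond changes have come, the transition state is central.

How high is that point? The climb comes out as a barrier in electronic energy above the minimum at the reactant end of the path at B3LYP-D3(BJ)/def2-SVP in the gas phase that comes to 15.8 kcal/mol. Right beside it stands a barrier in electronic energy above the minimum at the reactant end of the path at ωB97M-V/def2-TZVP//B3LYP-D3(BJ)/def2-SVP in the gas phase that comes to 17.5 kcal/mol. On the height of the barrier, the blind forecast of 29.0 kcal/mol for the barrier in electronic energy above the minimum at the reactant end of the path at B3LYP-D3(BJ)/def2-SVP in the gas phase lies 13.2 kcal/mol over the calculated value.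

Do O1-C3 and O5-C3 change together or one after the other? The blind forecast that the two bonds would change together along the path holds: along the path O1-C3 and O5-C3 change together. O1-C3 reaches half of its change at 50% of the stretch of the path in which the bonds change, and O5-C3 reaches half of its change at 52% of that stretch. As for the shape of the path, the blind forecast that the path would run in one stage holds: the path runs in one stage.

Now look once more at the same two bonds, O5-C3 and O1-C3, on the other side of the transition state: at 97% of the stretch of the path in which the bonds change the electronic energy at B3LYP-D3(BJ)/def2-SVP in the gas phase is 4.4 kcal/mol above the minimum at the reactant end of the path, with O5-C3 at 1.42 Å (bond order 0.88), O1-C3 at 2.28 Å (0.07).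

At 97% of that stretch the path is not yet at its end: the energy there lies 3.7 kcal/mol above the minimum at the product end of the path. Overall the calculation gives a reaction energy of 0.7 kcal/mol in electronic energy between the minima at the two ends of the path at B3LYP-D3(BJ)/def2-SVP in the gas phase.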